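Start with what you can read off the drawing, the groups on and next to the reacting atoms: `CC[CH:4]=[C:3]=O.CC(C(C)C)=[C:7]=[O:6]>>CC[C@@H:4]1[C:3](=O)[O:6]/[C:7]1=C(/C)C(C)C`. The step drawn here, read from left to right, is a [2+2] cycloaddition of two ketenes to a 4-alkylidene beta-lactone (the diketene type).

Take the left-hand molecule. C3 is the central carbon of its ketene unit, with one double bond to an oxygen atom and another to C4. C4 carries an ethyl group and one hydrogen atom. Now the right-hand molecule. C7 is again a central ketene carbon, with O6 on one side. On the other side stands a carbon that carries a methyl group and an isopropyl group, and no hydrogen atom.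

Which atoms meet? Read the labels across the arrow. Each molecule offers two neighbouring atoms: C4 and C3 on the left, C7 and O6 on the right. C4 joins C7, and C4-C7 forms as a new carbon-carbon bond. C3 joins O6, and C3-O6 forms as a new carbon-oxygen bond. So the oxygen atom of the right-hand molecule ends up on the central carbon of the left-hand one, while the oxygen atom already on C3 takes no new bond.

What becomes of the double bonds at these atoms? C4-C3 drops to a single bond, and C7-O6 drops to a single bond.

And what is new in the product? It has a ring of four atoms, with O6 as the ring oxygen. C3 keeps its outer oxygen as a carbonyl group, and C7 keeps a double bond to the carbon with the methyl and isopropyl groups. C4 is now a stereocentre, bearing the ethyl group, its hydrogen atom, C3 and C7.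

Barriers from the separated molecules, in electronic energy, in the gas phase, on geometries optimised at B3LYP-D3(BJ)/def2-SVP. This step's barrier reads 17.2 kcal/mol at B3LYP-D3(BJ)/def2-SVP and 20.2 kcal/mol at ωB97M-V/def2-TZVP, a move by +3.0 kcal/mol. Among the 266 steps of its class computed alike the median move is +2.4 kcal/mol; between +0.7 kcal/mol and +3.4 kcal/mol lie eight of ten: this step lies inside that span. The barrier at B3LYP-D3(BJ)/def2-SVP with the class's median added came within 1.7 kcal/mol of the barrier at ωB97M-V/def2-TZVP in eight of ten or more of these steps: allow for as much on a next step of the class. For this step the sum is 19.6 kcal/mol and the barrier at ωB97M-V/def2-TZVP 20.2 kcal/mol: 0.6 kcal/mol apart, within the allowance.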